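The question asks how high the barrier of the following step is at the level of its geometry, and what the same saddle point gives at two other levels. The step as drawn is `O=[C:4]=[CH:2]C(F)(F)F.CC(C(C)C)=[C:3]=[O:5]>>C/C(C(C)C)=[C:3]1\[C@H:2](C(F)(F)F)[C:4](=O)[O:5]1`. C2 carries a hydrogen and a trifluoromethyl group and is double-bonded to C4, which also bears a carbonyl oxygen. C3 is the central carbon of the other ketene: O5 is double-bonded to it on one side, and on the other side stands a carbon bearing a methyl group and an isopropyl group. C2-C3 forms as a new bond and C4-O5 forms as a new bond, so two bonds form and the drawn product contains a four-membered ring of C2, C3, O5 and C4. C2-C4 drops to a single bond, and C3-O5 drops to a single bond as well. The carbon bearing the methyl and isopropyl groups stays double-bonded to C3, outside the ring. The step drawn here, read from left to right, is a [2+2] cycloaddition of two ketenes to a 4-alkylidene beta-lactone (the diketene type).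

The saddle point and the minima on both sides were optimised at B3LYP-D3(BJ)/def2-SVP, and each other level here is a single point on those geometries. How high is the barrier to forming this ring, what energy separates the two sides of the step, and how far do these numbers differ from level to level? What follows is electronic energy at B3LYP-D3(BJ)/def2-SVP in the gas phase wherever nothing else is named, with each barrier counted from the separated molecules. For the climb to the saddle point, the calculation finds a 24.3 kcal/mol barrier in electronic energy above the separated molecules at B3LYP-D3(BJ)/def2-SVP in the gas phase. Between the two sides of the step lies a reaction energy in electronic energy between the separate, relaxed molecules of the two sides at B3LYP-D3(BJ)/def2-SVP in the gas phase that comes to -32.2 kcal/mol.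

Next in line is PBE0-D3(BJ)/def2-TZVP. The single point on the saddle point yields a 24.5 kcal/mol barrier in electronic energy above the separated molecules at PBE0-D3(BJ)/def2-TZVP//B3LYP-D3(BJ)/def2-SVP in the gas phase. The two sides of the step are separated by a reaction energy in electronic energy between the separate, relaxed molecules of the two sides at PBE0-D3(BJ)/def2-TZVP//B3LYP-D3(BJ)/def2-SVP in the gas phase that comes to -33.3 kcal/mol. What is the shift in the barrier? Set against B3LYP-D3(BJ)/def2-SVP, PBE0-D3(BJ)/def2-TZVP//B3LYP-D3(BJ)/def2-SVP moves the barrier, counted from the separated molecules, by 0.1 kcal/mol, which counts as about the same, both in electronic energy in the gas phase.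

Then comes ωB97M-V/def2-TZVP. The saddle point now stands at a 27.2 kcal/mol barrier in electronic energy above the separated molecules at ωB97M-V/def2-TZVP//B3LYP-D3(BJ)/def2-SVP in the gas phase. For the two sides of the step there is a reaction energy in electronic energy between the separate, relaxed molecules of the two sides at ωB97M-V/def2-TZVP//B3LYP-D3(BJ)/def2-SVP in the gas phase that comes to -31.1 kcal/mol. And the shift in the barrier here? Set against B3LYP-D3(BJ)/def2-SVP, ωB97M-V/def2-TZVP//B3LYP-D3(BJ)/def2-SVP raises the barrier, counted from the separated molecules, by 2.9 kcal/mol, both in electronic energy in the gas phase.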